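`COC(=O)C[C:5](=[CH2:9])[CH2:2][S@@:6](C)=[O:3]>>COC(=O)C[C:5]([CH2:9][O:3][S:6]C)=[CH2:2]`

`C[S@:6]([CH2:2][C:5](c1cccc(C#N)c1)=[CH2:9])=[O:3]>>C[S:6][O:3][CH2:9][C:5](c1cccc(C#N)c1)=[CH2:2]`

Each of the two reactions drawn here, read from left to right, is a [2,3]-sigmatropic rearrangement of an allylic sulfoxide or selenoxide (the Mislow-Evans type).

Common to the (methoxycarbonyl)methyl member and the 3-cyanophenyl member is the reacting core: an allyl unit bound through C2 to the sulfur S6 of a methyl sulfoxide, with C2 joined to the central carbon C5 and C5 joined by a double bond to the terminal methylene carbon C9. S6 carries the oxygen O3 and a methyl group. In each reaction the new bond C9-O3 forms and the bond C2-S6 breaks. In the drawing, C5-C2 rises to a double bond, C9-C5 drops to a single bond, and S6-O3 drops to a single bond. At the transition state the reacting atoms form a ring of five atoms. The one group that differs sits on C5, an atom of that ring which neither gains nor loses a neighbour. In the (methoxycarbonyl)methyl member it is a methylene carbon bearing a methyl ester, with one carbon between the ester carbonyl and C5. In the 3-cyanophenyl member it is a benzene ring bound directly to C5, with the cyano group meta to that bond. The products are allylic sulfenate esters, in which a methylthio group sits on O3, O3 sits on C9, and C2 is the new terminal methylene carbon of the alkene.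

All barriers here come from one level, B3LYP-D3(BJ)/def2-SVP, in the gas phase; a gap is called only where it is larger than 1.0 kcal/mol; for either member a barrier is the height above the reactant at its lowest located minimum; the geometries come from B3LYP-D3(BJ)/def2-SVP for both kinds of energy, the harmonic frequencies from the same level; for the free energies every molecule counts as an ideal gas at 1 atm and 298.15 K.

The barriers in electronic energy are 15.8 kcal/mol for the (methoxycarbonyl)methyl member and 11.8 kcal/mol for the 3-cyanophenyl member: the two lie 4.0 kcal/mol apart, and the 3-cyanophenyl member has the lower barrier.

In free energy the calculation gives 16.2 kcal/mol for the (methoxycarbonyl)methyl member and 11.7 kcal/mol for the 3-cyanophenyl member; the 3-cyanophenyl member's is the lower by 4.5 kcal/mol.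

The barriers move by +0.4 kcal/mol for the (methoxycarbonyl)methyl member and by -0.1 kcal/mol for the 3-cyanophenyl member between electronic energy and free energy; the 3-cyanophenyl member's barrier less the (methoxycarbonyl)methyl member's makes a gap of -4.0 kcal/mol before the change and of -4.5 kcal/mol after, a move of 0.5 kcal/mol.

For the 156 pairs counted in this class, which 125 reactions make up, by size, the median move is 0.3 kcal/mol for a barrier and 0.4 kcal/mol for a gap, and eight gaps of ten move by 0.9 kcal/mol or less; 86 of the pairs have a gap that is called in electronic energy: in free energy the order is kept in 76 of these, turned round in none and too close to call in 10; this pair is among those counted.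

When a further pair of the class is taken up, what the gap is in electronic energy serves as the estimate in free energy, and 0.9 kcal/mol is what eight of ten keep within; a barrier by itself moves by 0.3 kcal/mol in the median, no further than a gap (0.4 kcal/mol); what is counted is how the change of the kind of energy carries through a pair, not the error of the harmonic treatment.

Worked on this pair: a move of 0.5 kcal/mol, within the 0.9 kcal/mol that eight of ten keep; the 3-cyanophenyl member has the lower barrier in electronic energy and in free energy alike: the order holds.

How often such an estimate holds was counted on some computed cases of the class; for further cases it may hold less often.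

Outside that comparison, on the same geometries, the more reliable ωB97M-V/def2-TZVP gives electronic barriers of 29.9 kcal/mol for the (methoxycarbonyl)methyl member and 24.3 kcal/mol for the 3-cyanophenyl member.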